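Look at the two molecules as drawn, before anything happens to them. You have the dipole `C[N+:8](=[CH2:6])[N-:9]C(=O)C(F)(F)F` and the alkene `C[CH:7]=[CH2:4]`. In the dipole, C6 is a methylene end joined by a double bond to N8, and N8 carries a methyl group and the positive charge. Its neighbour N9 carries the negative charge and a trifluoroacetyl group. In the alkene, C7 carries a methyl group and C4 carries hydrogens alone.

What can these two do? The two ends of the dipole, C6 and N9, each take one alkene carbon. Each product is a five-membered ring. There are two ways to pair the atoms. In one, C6-C4 forms and N9-C7 forms, with the methyl-bearing carbon ending up on nitrogen: `C[N+:8](=[CH2:6])[N-:9]C(=O)C(F)(F)F.C[CH:7]=[CH2:4]>>C[N:8]1[CH2:6][CH2:4][C@@H:7](C)[N:9]1C(=O)C(F)(F)F`. In the other, C6-C7 forms and N9-C4 forms, with the methyl-bearing carbon ending up on carbon: `C[N+:8](=[CH2:6])[N-:9]C(=O)C(F)(F)F.C[CH:7]=[CH2:4]>>C[N:8]1[CH2:6][C@@H:7](C)[CH2:4][N:9]1C(=O)C(F)(F)F`. In both pairings, C6-N8 drops to a single bond and the alkene double bond drops to a single bond. Each pairing has an endo and an exo transition state. That gives four paths: the exo substituted carbon at nitrogen path, the endo substituted carbon at nitrogen path, the endo substituted carbon at carbon path and the exo substituted carbon at carbon path.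

Which of them should have the lowest barrier? The forecaster reasoned that the trifluoroacetyl group would pull electron density off N9 and leave the whole dipole short of electrons. The forecaster expected that the filled orbital of the alkene and the empty orbital of the dipole would control the approach. The forecaster thought that the filled orbital would have its larger lobe on C4, and that C4 should seek C6. The forecaster judged that both substituted carbon at nitrogen paths would therefore lie below both substituted carbon at carbon paths. The forecaster thought that an endo methyl group would offer no stabilising overlap with the dipole. The forecaster judged that exo would therefore lie below endo in each pairing.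

Energies are given in electronic energy at ωB97M-V/def2-TZVP//B3LYP-D3(BJ)/def2-SVP in the gas phase and a barrier is counted from the separated molecules, unless something else is named. On the four barriers, the blind forecast that the barriers would rise in the order the exo substituted carbon at nitrogen path, the endo substituted carbon at nitrogen path, the exo substituted carbon at carbon path and the endo substituted carbon at carbon path holds as far as the calculation tells them apart: in rising order of the barrier in electronic energy above the separated molecules at ωB97M-V/def2-TZVP//B3LYP-D3(BJ)/def2-SVP in the gas phase: the exo substituted carbon at nitrogen path, 9.5 kcal/mol; the endo substituted carbon at nitrogen path, 11.4 kcal/mol; the exo substituted carbon at carbon path, 12.5 kcal/mol, and the endo substituted carbon at carbon path, 13.1 kcal/mol, about the same.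

Now to the transition states. Bond orders are Wiberg bond orders in the IAO basis, at B3LYP-D3(BJ)/def2-SVP. How far has each new bond come? Start with the pairing that joins C6 to C4. The optimised structure has C6-C4 at 2.13 Å and N9-C7 at 2.42 Å at the transition state of the exo substituted carbon at nitrogen path. C6-C4 stands at 38% of its change in bond order, while N9-C7 stands at 21% of its change in bond order. C6-C4 is further along than N9-C7 at the transition state of the exo substituted carbon at nitrogen path. Then comes C6-C4 at 2.17 Å and N9-C7 at 2.38 Å at the transition state of the endo substituted carbon at nitrogen path. C6-C4 stands at 38% of its change in bond order, and N9-C7 stands at 24% of its change in bond order.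

Now take the pairing that joins C6 to C7. The calculation locates C6-C7 at 2.20 Å and N9-C4 at 2.29 Å at the transition state of the endo substituted carbon at carbon path. C6-C7 stands at 37% of its change in bond order, and N9-C4 stands at 27% of its change in bond order. The remaining structure shows C6-C7 at 2.21 Å and N9-C4 at 2.30 Å at the transition state of the exo substituted carbon at carbon path. C6-C7 stands at 35% of its change in bond order, and N9-C4 stands at 26% of its change in bond order. The transition state is early in all four paths.

What about the two shapes of the pairing that puts the methyl-bearing carbon on nitrogen? The exo substituted carbon at nitrogen path is favoured over the endo substituted carbon at nitrogen path, of the paths computed. In the calculation, the barrier in electronic energy above the separated molecules at ωB97M-V/def2-TZVP//B3LYP-D3(BJ)/def2-SVP in the gas phase of the exo substituted carbon at nitrogen path lies 1.9 kcal/mol below that of the endo substituted carbon at nitrogen path. Across the fork, the barrier in electronic energy above the separated molecules at ωB97M-V/def2-TZVP//B3LYP-D3(BJ)/def2-SVP in the gas phase of the exo substituted carbon at carbon path lies 3.0 kcal/mol above that of the exo substituted carbon at nitrogen path.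

Now look at the products. They come in rising order of the reaction energy in electronic energy between the separate, relaxed molecules of the two sides at ωB97M-V/def2-TZVP//B3LYP-D3(BJ)/def2-SVP in the gas phase: the endo substituted carbon at nitrogen path, -48.3 kcal/mol, and the exo substituted carbon at nitrogen path, -48.3 kcal/mol, about the same; the endo substituted carbon at carbon path, -45.2 kcal/mol, and the exo substituted carbon at carbon path, -45.2 kcal/mol, about the same.

Does the reaction energy go along with the barrier here?

Among the four paths, in every pair that differs in both, the lower barrier in electronic energy above the separated molecules at ωB97M-V/def2-TZVP//B3LYP-D3(BJ)/def2-SVP in the gas phase goes with the lower reaction energy between the separate, relaxed molecules of the two sides; in one further pair the barrier differs though the reaction energy does not.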